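`C=C[N:4]=[N+:7]=[N-:2].C[C:5]([N+](=O)[O-])=[CH2:3]>>C=C[N:4]1[N:7]=[N:2][C@@:5](C)([N+](=O)[O-])[CH2:3]1`

`C[N:4]=[N+:7]=[N-:2].C[C:5]([N+](=O)[O-])=[CH2:3]>>C[N:4]1[N:7]=[N:2][C@:5](C)([N+](=O)[O-])[CH2:3]1`

Each of the two reactions drawn here, read from left to right, is a 1,3-dipolar cycloaddition of an azide to an alkene.

Apart from the hand drawn at C5 in the products, which is arbitrary as each reaction gives both enantiomers, the single change between the two drawings is the group on N4: a vinyl group in the vinyl member, a methyl group in the methyl member. Two molecules go into each reaction. One is an azide, a chain of three nitrogens: N4 carries the changed group, N7 stands in the middle with a formal positive charge, and N2 stands at the end with a formal negative charge. The other molecule is the same in both reactions: an alkene whose C3 end is a plain methylene and whose C5 end carries a methyl group and a nitro group. Two bonds form in each reaction, N4-C3 and N2-C5, and C3-C5 drops to a single bond, as does N4-N7. The changed group sits directly on N4, one of the atoms that takes on a new bond. In the vinyl member, the group's own carbon-carbon double bond is drawn unchanged in the product. Each product is a five-membered ring of N4, N7, N2, C5 and C3. In that ring, C5 holds the methyl and nitro groups, and N4 keeps the vinyl group or the methyl group.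

All barriers here are electronic energies in the gas phase; gaps of 1.0 kcal/mol or less are left uncalled; the energies at both levels rest on the geometries optimised at B3LYP-D3(BJ)/def2-SVP; the two barriers have one kind of zero: the separated molecules.

At B3LYP-D3(BJ)/def2-SVP one finds a barrier of 12.1 kcal/mol for the vinyl member and of 10.1 kcal/mol for the methyl member, a gap of 2.0 kcal/mol with the methyl member as the lower.

At B3LYP-D3(BJ)/def2-TZVP the calculation gives 15.9 kcal/mol for the vinyl member and 14.0 kcal/mol for the methyl member, a gap of 1.9 kcal/mol with the methyl member as the lower.

The change from B3LYP-D3(BJ)/def2-SVP to B3LYP-D3(BJ)/def2-TZVP moves the vinyl member's barrier by +3.8 kcal/mol and the methyl member's by +3.9 kcal/mol; the gap between the two, counted as the methyl member's barrier less the vinyl member's, changes from -2.0 kcal/mol to -1.9 kcal/mol, by 0.1 kcal/mol.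

For the 490 pairs counted in this class, which 505 reactions make up, the median size of a barrier's move is 4.1 kcal/mol, that of a gap's move 0.5 kcal/mol; 1.0 kcal/mol or less holds for eight of ten gaps; of the 278 pairs whose gap is called at B3LYP-D3(BJ)/def2-SVP, the order is kept at B3LYP-D3(BJ)/def2-TZVP by 234, turned round by none and too close to call for 44; the count holds this pair too.

When a further pair of the class is taken up, the estimate of the gap at B3LYP-D3(BJ)/def2-TZVP is the gap at B3LYP-D3(BJ)/def2-SVP, to within 1.0 kcal/mol in eight cases of ten; against a gap's 0.5 kcal/mol, a barrier's own median move is 4.1 kcal/mol: twice as much or more; none of these numbers says how accurate either level is.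

This pair's own move of the gap, 0.1 kcal/mol, lies within the 1.0 kcal/mol of eight in ten; the pair's order holds: the methyl member has the lower barrier at B3LYP-D3(BJ)/def2-SVP and at B3LYP-D3(BJ)/def2-TZVP.

How often such an estimate holds was counted on some computed cases of the class; for further cases it may hold less often.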